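What stands at the reacting atoms of `CC[CH:7](CC)[S:6][S@:9](C)=[O:1]>>CC[C:7](CC)=[S:6].C[S:9][OH:1]`? C7 carries two ethyl groups, H7 and S6. S6 links C7 to S9, which bears a methyl group and O1 and is a stereocentre as drawn.

As drawn, from left to right, this step is a syn elimination of a thiosulfinate over five centres, giving a thiocarbonyl compound and a sulfenic acid.

Which bonds break? H7-C7 and S6-S9 break, and the reactant parts into two molecules.

What is new in the products? H7-O1 forms, and O1 in the sulfenic acid `C[S:9][OH:1]` now bears H7. S9-O1 drops to a single bond. C7-S6 rises to a double bond in the thiocarbonyl compound `CC[C:7](=[S:6])CC`, and C7 now bears no hydrogen.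

Which atoms take part at the saddle point? H7, C7, S6, S9 and O1 form a ring of five atoms there.

Barriers from the reactant at its lowest located minimum, in electronic energy, in the gas phase, on geometries optimised at B3LYP-D3(BJ)/def2-SVP. Between B3LYP/def2-SVP and B3LYP-D3(BJ)/def2-SVP this step's barrier moves by +0.4 kcal/mol: from 16.9 kcal/mol to 17.3 kcal/mol. In its class 96 steps are computed alike, median move +0.7 kcal/mol; the middle eight tenths reach from +0.1 kcal/mol to +1.9 kcal/mol: this step lies inside that span. The allowance is larger than the size of the class's median move, +0.7 kcal/mol, and carries more weight; the barrier at B3LYP-D3(BJ)/def2-SVP of a next step computed alike is estimated by its barrier at B3LYP/def2-SVP with the class's median added, give or take 1.2 kcal/mol: eight of ten or more of the steps counted came within the allowance. The bare distance between this step's two barriers is 0.4 kcal/mol; after the median is added the sum, 17.6 kcal/mol, stands 0.3 kcal/mol away, within the allowance. The 96 steps counted include this step. The def2-SVP basis is too small for the bonds of oxidised sulfur. On the same geometries the more reliable ωB97M-V/def2-TZVP gives this step a barrier of 28.6 kcal/mol.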